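`O=C[C:8]1=[CH:4][C@@H:2](c2ccccc2)[S:9](=O)(=O)[CH2:1]1>>O=C[C:8](/[CH:4]=[CH:2]/c1ccccc1)=[CH2:1].O=[S:9]=O`

`COC(=O)O[C:8]1=[CH:4][C@H:2](c2ccccc2)[S:9](=O)(=O)[CH2:1]1>>COC(=O)O[C:8](/[CH:4]=[CH:2]/c1ccccc1)=[CH2:1].O=[S:9]=O`

Taken from left to right as drawn, each of the two reactions is a cheletropic loss of sulfur dioxide from a 3-sulfolene to a diene.

The formyl member and the methoxycarbonyloxy member have the same ring on the left-hand side: five-membered, built from the four carbons C1, C2, C4 and C8 and the sulfur S9, which carries two oxygens. C1 is a methylene carbon, C2 bears a phenyl group, and C4 and C8 share the double bond of the ring. The right-hand side of each reaction holds two molecules: an open-chain diene and sulfur dioxide, which contains S9 and its two oxygens. In both reactions, the C2-S9 and C1-S9 bonds are gone and the ring is open. C2-C4 rises to a double bond, C8-C1 rises to a double bond, and C4-C8 drops to a single bond. The diene thus has the carbon chain C1, C8, C4, C2, with C1 as its terminal methylene. The one group that is changed stands on C8. In the formyl member it is a formyl group, attached through its carbon; in the methoxycarbonyloxy member it is a methoxycarbonyloxy group, attached through an oxygen. On both sides of each reaction the group therefore sits directly on an atom whose bonds change: C8 is bonded to C1 and C4. On the left-hand side, C8 is next to C1, one of the two carbons bonded to S9.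

A difference of 1.0 kcal/mol or less is too close to call; above that, the lower reaction energy is the more negative or less positive one; gas phase and electronic energy are common to the four reaction energies; at neither level is a structure relaxed again: reactants and products stand as optimised at B3LYP-D3(BJ)/def2-SVP; both reaction energies are defined alike: the difference between the separate, relaxed molecules of the two sides, with the left-hand side subtracted. At B3LYP-D3(BJ)/def2-SVP the reaction energy of the formyl member is 5.5 kcal/mol and that of the methoxycarbonyloxy member 3.5 kcal/mol; the two differ by 2.0 kcal/mol, with the methoxycarbonyloxy member the lower. For the reaction energy at ωB97M-V/def2-TZVP the calculation returns 15.5 kcal/mol for the formyl member and 14.0 kcal/mol for the methoxycarbonyloxy member, so that the methoxycarbonyloxy member lies 1.5 kcal/mol lower. The difference, the methoxycarbonyloxy member's reaction energy less the formyl member's, is itself a reaction energy: that of a formal exchange, the methoxycarbonyloxy member's reaction run forwards and the formyl member's run backwards. From B3LYP-D3(BJ)/def2-SVP to ωB97M-V/def2-TZVP, +10.0 kcal/mol is the shift of the formyl member's reaction energy and +10.5 kcal/mol that of the methoxycarbonyloxy member's: the difference goes from -2.0 kcal/mol to -1.5 kcal/mol, a change of 0.5 kcal/mol. Within the class (438 counted pairs from 294 reactions), 0.7 kcal/mol is the median size of a difference's change, 9.0 kcal/mol that of a reaction energy's shift; in eight pairs out of ten the change is 1.4 kcal/mol or less; of 330 pairs with a lower member at B3LYP-D3(BJ)/def2-SVP, that member is still the lower at ωB97M-V/def2-TZVP in 295, the other one in none, and the call is too close in 35; this pair was itself counted for the class. For one more pair from the class, take the difference at ωB97M-V/def2-TZVP to be its value at B3LYP-D3(BJ)/def2-SVP: within 1.4 kcal/mol of that value eight times out of ten; the lower member stays the lower in 295 of 330 pairs that can be ranked; one reaction energy alone shifts by 9.0 kcal/mol in the median, at least double the 0.7 kcal/mol of a difference; what is measured is the change of level, not the error of either level. For this pair the rule is off by 0.5 kcal/mol, a miss within the 1.4 kcal/mol that covers eight pairs in ten; the ranking is the same both times: the methoxycarbonyloxy member lies lower at B3LYP-D3(BJ)/def2-SVP and at ωB97M-V/def2-TZVP.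

How often such an estimate holds was counted on some computed cases of the class; for further cases it may hold less often.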